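Look at the bonds in `CO[C:4]1=[N:9][C@@H:7](Cl)[CH2:6]1>>CO[C:4](/[N:9]=[CH:7]/Cl)=[CH2:6]`: the one that has to break is C6-C7. What else has to change? C6-C4 rises to a double bond, N9-C7 rises to a double bond, and C4-N9 drops to a single bond. On the left you can read a ring of four atoms, C4, N9, C7 and C6, with the methoxy group on C4 and the chlorine on C7. On the right the ring is gone, and you have an open chain that keeps both groups on those same atoms. As drawn, from left to right, this step is a four-electron ring opening of a 1-azetine.

Where do the structures come from? The saddle point and the minima on both sides were optimised at B3LYP-D3(BJ)/def2-SVP, and every other level you meet today is a single point on those structures. That leaves you with open questions. How high is the barrier? How far does that number differ from level to level? And where does the open chain stand relative to the ring?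

What follows is electronic energy at B3LYP-D3(BJ)/def2-SVP in the gas phase wherever nothing else is named, with each barrier counted from the reactant at its lowest located minimum. For this step the calculation finds a 31.7 kcal/mol barrier in electronic energy above the reactant at its lowest located minimum at B3LYP-D3(BJ)/def2-SVP in the gas phase. Now take one functional after another: leave out the dispersion term and you have a 31.9 kcal/mol barrier in electronic energy above the reactant at its lowest located minimum at B3LYP/def2-SVP//B3LYP-D3(BJ)/def2-SVP in the gas phase. Then take one basis set after another, with the dispersion term back in place, and you meet a 33.4 kcal/mol barrier in electronic energy above the reactant at its lowest located minimum at B3LYP-D3(BJ)/6-31G(d)//B3LYP-D3(BJ)/def2-SVP in the gas phase. The remaining basis set brings a 31.4 kcal/mol barrier in electronic energy above the reactant at its lowest located minimum at B3LYP-D3(BJ)/def2-TZVP//B3LYP-D3(BJ)/def2-SVP in the gas phase.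

What about the two ends of the step? Ring and open chain are separated by a -1.8 kcal/mol reaction energy in electronic energy between the separate, relaxed molecules of the two sides at B3LYP-D3(BJ)/def2-SVP in the gas phase. Leave out the dispersion term and you have a -1.8 kcal/mol reaction energy in electronic energy between the separate, relaxed molecules of the two sides at B3LYP/def2-SVP//B3LYP-D3(BJ)/def2-SVP in the gas phase. The next basis set brings a 1.4 kcal/mol reaction energy in electronic energy between the separate, relaxed molecules of the two sides at B3LYP-D3(BJ)/6-31G(d)//B3LYP-D3(BJ)/def2-SVP in the gas phase. The remaining one carries a -1.7 kcal/mol reaction energy in electronic energy between the separate, relaxed molecules of the two sides at B3LYP-D3(BJ)/def2-TZVP//B3LYP-D3(BJ)/def2-SVP in the gas phase.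

Now return to the barrier and set each level against the geometry's own. Take the dispersion term to start with: at B3LYP-D3(BJ)/def2-SVP, in electronic energy, the D3(BJ) dispersion term moves the barrier, counted from the reactant at its lowest located minimum, by 0.2 kcal/mol, which counts as about the same. And the basis sets? Going from B3LYP-D3(BJ)/def2-SVP to B3LYP-D3(BJ)/6-31G(d)//B3LYP-D3(BJ)/def2-SVP, in electronic energy in the gas phase, raises the barrier, counted from the reactant at its lowest located minimum, by 1.7 kcal/mol. Then, for the remaining single point, going from B3LYP-D3(BJ)/def2-SVP to B3LYP-D3(BJ)/def2-TZVP//B3LYP-D3(BJ)/def2-SVP, in electronic energy in the gas phase, moves the barrier, counted from the reactant at its lowest located minimum, by 0.3 kcal/mol, which counts as about the same. Outside that comparison, ωB97M-V/def2-TZVP, which benchmarks usually find more accurate, gives this step a barrier of 36.4 kcal/mol and a reaction energy of +4.5 kcal/mol on the same geometries. In electronic energy the step is therefore uphill, not downhill.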